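What does it cost to join these two molecules? Here is the step: `C1[C@H](N(N=C1c1ccc(cc1)C)C(NC[CH:1]=[CH2:3])=S)c1ccc(cc1)F.[N+:7](#[C:9]C1CCCCC1)[O-:4]>>C1(CCCCC1)[C:9]1[CH2:3][C@H:1]([O:4][N:7]=1)CNC(N1N=C(c2ccc(cc2)C)C[C@H]1c1ccc(cc1)F)=S`. In kind, the step is a cycloaddition of a nitrile oxide to a terminal alkene.

I read the substrate. Its alkene is the C3-C1 bond. C3 is a methylene end. C1 carries a methylene group, and that group is bonded to a nitrogen on the thiocarbonyl carbon. Now the cyclohexyl nitrile oxide. C9 carries the cyclohexyl ring, N7 bears the formal plus charge and O4 the formal minus charge.

I compare the two sides as drawn. C3-C9 forms. C1-O4 forms. C3-C1 becomes a single bond. C9-N7 is drawn triple in the reactant and double in the product. In the product, the new ring has five members. OrbMol v2 (a neural network potential) provided the structures and energies. The potential was trained to match ωB97M-V/def2-TZVPD. A small network taught on similar steps at the potential's target DFT level corrected geometries and energies alike.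

How long are the new bonds at the saddle point? I go straight there. The calculation has 2.16 Å for C3-C9 and 2.21 Å for C1-O4 at the saddle. For comparison I take C3-C9 at 1.51 Å at the end of the path and C1-O4 at 1.44 Å at the product end.

Lengths alone are not enough for me, so I turn to bond orders. Here, GFN2-xTB supplied charges and Wiberg bond orders. The new bonds show C3-C9 with a bond order of 0.29 in the transition structure and C1-O4 with a bond order of 0.22. What of the two bonds whose drawn multiplicity goes down? I find C3-C1 with a bond order of 1.66 and C9-N7 with a bond order of 2.10. And N7-O4, drawn single on both sides? I read N7-O4 with a bond order of 1.37.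

Now I can answer my opening question. For the energies, gas-phase electronic energy is meant, counted from the separated molecules. The cost I asked about is a 9.2 kcal/mol barrier. One thing remains: where does the step finish? The two sides differ by a reaction energy of -48.1 kcal/mol, between the isolated, relaxed molecules of both sides. The barrier rests on one starting conformer.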